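Which bonds have to be made and broken in `CC[CH2:4][C:2](=O)[CH:7]=[N+:3]=[N-:6]>>CC[CH2:4][CH:7]=[C:2]=O.[N:3]#[N:6]`?

The step drawn here, read from left to right, is a Wolff rearrangement. C4-C7 is the new bond, and C4-C2 and C7-N3 are the two bonds that break. The left side holds one molecule, a diazo ketone. C2 is its carbonyl carbon, bonded to the oxygen, to C4 and to C7. C4 is a methylene carbon carrying an ethyl group. C7 carries one hydrogen and the diazo group, in which N3 bears the positive formal charge and N6 the negative one. The right side holds two molecules. The first is a ketene: C4 passes from C2 to C7, and C2-C7 rises to a double bond. C2 then has two neighbours, C7 and the oxygen, each joined to it by a double bond. The second is dinitrogen: N3-N6, drawn double in the reactant, is drawn triple here, and neither nitrogen bears a formal charge.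

The geometries come from B3LYP-D3(BJ)/def2-SVP and stay the same at both levels; by reaction energy is meant the difference between the separate, relaxed molecules of the two sides; the comparison is of electronic energies in the gas phase. For this step the calculation gives a reaction energy of -21.7 kcal/mol at B3LYP-D3(BJ)/def2-SVP and of -32.6 kcal/mol at ωB97M-V/def2-TZVP: the reaction energy shifts by -10.9 kcal/mol. Among the 110 steps counted for this class, shifts run from -12.1 kcal/mol to -10.9 kcal/mol in eight cases of ten, with a median of -11.2 kcal/mol; this step is among those counted and lies at the upper end of that span. Given a further step of the class, its reaction energy at B3LYP-D3(BJ)/def2-SVP less 11.2 kcal/mol stands for the one at ωB97M-V/def2-TZVP; 0.9 kcal/mol is the margin (how far that span reaches from its median); the margin tells how well the one level can stand in for the other in this class, not how accurate either is. On this step: -21.7 kcal/mol less 11.2 kcal/mol gives -32.9 kcal/mol; the value computed at ωB97M-V/def2-TZVP is -32.6 kcal/mol, a gap of 0.3 kcal/mol, inside the margin.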